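Two cyano groups sit on one ring carbon of this aziridine, the other ring carbon is a plain methylene, and the ring nitrogen carries a biaryl group: a benzene ring with a pentafluorophenyl ring at the position para to the nitrogen. The step as drawn is `N#C[C:2]1(C#N)[CH2:3][N:1]1c1ccc(-c2c(F)c(F)c(F)c(F)c2F)cc1>>N#C[C-:2](C#N)[N+:1](c1ccc(-c2c(F)c(F)c(F)c(F)c2F)cc1)=[CH2:3]`. On the left stands a three-membered ring of one nitrogen and two carbons. N1 is the ring nitrogen, and the aryl group is bonded straight to it. C2 is the ring carbon with both cyano groups, and it has no hydrogen on it. C3 is the methylene carbon, with two hydrogens. The inner benzene ring has two substituents, N1 and the fluorinated ring, and the fluorinated ring has five fluorines, one on each carbon that is not joined to the inner ring.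

Now read across the arrow. The bond that breaks is C2-C3, the one between the two ring carbons. N1 keeps both its carbons, so the ring opens to a chain of three atoms, C3, N1 and C2. N1-C3 rises to a double bond, and N1 bears a formal plus charge on the right. C2 bears a formal minus charge there and still holds both cyano groups. The drawn product is an azomethine ylide, with the two formal charges on neighbouring atoms and no net charge. C3 keeps its two hydrogens and ends up as the methylene end of that double bond. No atom leaves and none arrives, so left and right are isomers. Both aryl rings and both cyano groups are drawn the same on the two sides. The whole change as drawn lies in those three atoms.

Each number in a solvent rests on single points at the gas-phase geometries, in electronic energy at B3LYP-D3(BJ)/def2-SVP, and is set against the gas phase; the barrier is counted from the minimum at the reactant end of the path; up to 0.5 kcal/mol counts as about the same. The calculation gives this ring opening a barrier of 24.6 kcal/mol in the gas phase. With the conductor-like model, acetonitrile lowers the barrier by 2.1 kcal/mol; toluene lowers it by 1.0 kcal/mol. With SMD, acetonitrile lowers the barrier by 1.9 kcal/mol; toluene lowers it by 1.2 kcal/mol. The conductor-like model and SMD lie within 0.5 kcal/mol of each other in the barrier, for each solvent. By charge is meant the IAO charge. The labelled atoms are N1, the ring nitrogen bearing the aryl group, C2, the carbon bearing the two cyano groups, and C3, the methylene carbon; C2-C3 breaks and N1-C3 rises to a double bond. At the transition state the labelled atoms bear 0.14 e less charge, signs aside, than at the reactant end of the path. Take 100 steps computed alike whose labelled atoms bear over 0.10 e less charge, signs aside, at the transition state: acetonitrile in the conductor-like model lowers the barrier in 31 of them, leaves it about the same in 35 and raises it in 34; this step is among the 31 with the lower barrier; in SMD acetonitrile lowers this step's barrier. On the same geometries the more reliable ωB97M-V/def2-TZVP gives this step a gas-phase barrier of 32.9 kcal/mol.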